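`CO[c:2]1[cH:5][cH:1]o[cH:7]1.O=C[CH:4]=[CH2:3]`

Six reacting atoms make up the ring in which the bonds change at the saddle point: C1, C5, C2, C7, C4 and C3. The reaction as drawn is `CO[c:2]1[cH:5][cH:1]o[cH:7]1.O=C[CH:4]=[CH2:3]>>CO[C:2]1=[CH:5][C@@H:1]2O[C@H:7]1[C@H:4](C=O)[CH2:3]2`. The step drawn here, read from left to right, is a Diels-Alder reaction. One molecule is a furan, a five-membered ring of one oxygen and four carbons, with the oxygen between C1 and C7. C2 carries a methoxy group, and C5, C1 and C7 each carry a hydrogen. The other molecule is acrolein, in which a double bond joins the methylene end C3 to C4, and C4 carries a hydrogen and a formyl group. Two bonds form, C1-C3 and C7-C4. In the furan ring, C1-C5 drops to a single bond and C2-C7 drops to a single bond, while C5-C2 rises to a double bond. C3-C4 drops to a single bond. The transition state is endo, with acrolein's carbonyl group s-cis to the reacting C3-C4 double bond. The product, `CO[C:2]1=[CH:5][C@H:1]2[CH2:3][C@@H:4](C=O)[C@@H:7]1O2`, has a new carbon ring with the oxygen as a bridge between C1 and C7. C1 now bears C3, and C7 now bears C4, each beside its hydrogen and the oxygen. C4 bears the formyl group, C3 is a methylene link, and the methoxy group sits on the new double bond at C2. Both barriers count from the separated molecules, at B3LYP-D3(BJ)/def2-SVP, with geometries and harmonic frequencies of that level, as ideal gases at 298.15 K and 1 atm each; in this class two molecules meet at the saddle point. From electronic to Gibbs free energy a barrier adds three changes: zero-point energy, thermal enthalpy, and entropy times minus the temperature. +15.0 kcal/mol: that is the correction of this step, whose barrier is 7.6 kcal/mol in electronic energy and 22.6 kcal/mol in free energy. +14.1 kcal/mol is the entropy term by itself: where two molecules moved and turned freely, one unit does so at the saddle point, and the rest has become vibration. Counted over 3,917 of the class's steps, the correction has a median of +15.0 kcal/mol; the middle four fifths reach from +14.2 kcal/mol to +15.8 kcal/mol; the step told here lies inside that range. A margin of 0.8 kcal/mol around the electronic barrier plus 15.0 kcal/mol took in at least four in five of these steps: keep it for a further step. Applied here the rule yields 22.6 kcal/mol, the calculation 22.6 kcal/mol; that leaves 0.0 kcal/mol, which is inside the margin.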